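A: Look at the groups around the reacting atoms in `C(=O)(c1cccc([N+]([O-])=O)c1)Nc1c2ccccc2[c:5]([O-:9])c(c1)Sc1ncn[nH]1.[CH3:8][Br:7]>>[N+](=O)([O-])c1cccc(c1)C(=O)Nc1c2c([c:5]([O:9][CH3:8])c(Sc3ncn[nH]3)c1)cccc2.[Br-:7]`. On the substrate, the oxide oxygen O9 sits on C5 of a naphthalene ring. The ring carbon next to C5 carries a sulfur linked to a triazole ring. The carbon across the ring from C5 carries the nitrogen of an amide, whose carbonyl bears a nitrophenyl group. C8 is the methyl carbon of the bromomethane, bonded to Br7.

B: Which bonds change?

A: O9-C8 forms and C8-Br7 breaks. As drawn, the step is a substitution of halide by an aryloxide.

B: What would one expect from those structures?

A: The forecaster reasoned that the oxygen charge would spread into the ring and the nitroaryl amide. It thought the sulfur group with its triazole should steady the anion further. A contact from the triazole N-H to O9 might weaken as O9 commits to C8, and that should raise the barrier. The forecaster expected a barrier above that of a plain phenoxide.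

B: And the geometry at the transition state?

A: The forecaster reasoned that a weakly basic oxygen would make the step less exothermic and the transition state somewhat later. It expected C8-Br7 to be clearly stretched and O9-C8 to be long compared with a finished ether bond.

B: What does the calculation have?

A: GFN2-xTB provided both the charges and the Wiberg bond orders. The two outer structures have C8-Br7 measuring 1.95 Å at the start of the path and O9-C8 measuring 1.45 Å at the path's end. The saddle point shows O9-C8 of length 1.88 Å and C8-Br7 at 2.52 Å in the transition state. The same structure has O9-C8 with a bond order of 0.48 and C8-Br7 with a bond order of 0.39. On the forming bond, the guess of 1.97 Å for O9-C8 is 0.09 Å longer than the calculated value. The guess of 2.38 Å for C8-Br7 is 0.14 Å shorter than the calculated value.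

B: Which partner gives electrons?

A: The substrate has given up charge at the transition state, and the bromomethane has taken up charge at the transition state.

B: How large is the barrier?

A: Values are gas-phase free energy (low modes treated after Grimme, 1 atm and 298 K), counted from the partners' complex, if nothing else is said. The source of both energies and geometries is a neural network potential named OrbMol v2. The calculation returns a 22.5 kcal/mol barrier. The blind guess of 16.0 kcal/mol for the barrier lies 6.5 kcal/mol under the calculated value. The path began from one initial conformer. The potential was built to copy ωB97M-V with def2-TZVPD.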